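`COC(=O)C[C:5]#[N+:6][S-:8].C1CC1[CH:1]=[CH2:3]>>COC(=O)C[C:5]1=[N:6][S:8][CH2:3][C@@H:1]1C1CC1`

`CCC[C:5]#[N+:6][S-:8].C1CC1[CH:1]=[CH2:3]>>CCC[C:5]1=[N:6][S:8][CH2:3][C@H:1]1C1CC1`

One class holds both reactions shown: taken from left to right as drawn, either one is a 1,3-dipolar cycloaddition of a nitrile sulfide to an alkene.

The single change between the two structures is the group on C5: a (methoxycarbonyl)methyl group in the (methoxycarbonyl)methyl member, a propyl group in the propyl member. The left-hand side of each reaction holds two molecules. One is the nitrile sulfide, an open chain of C5, N6 and S8 with a triple bond between C5 and N6, a positive formal charge on N6 and a negative formal charge on S8. The other, common to both members, is vinylcyclopropane, whose alkene carbons are C1 and C3, with the cyclopropyl ring on C1. The right-hand side holds one molecule, a five-membered ring of C5, N6, S8, C3 and C1 that carries no formal charges. It has two bonds that the left-hand side lacks, C5-C1 and S8-C3. C1-C3 drops to a single bond, and C5-N6, triple on the left-hand side, is a double bond on the right-hand side. The changed group is bonded through its methylene carbon to C5 on both sides, directly on an atom whose bonds change. In the (methoxycarbonyl)methyl member, that methylene carbon separates the ester carbon from C5.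

Gas phase and electronic energy are common to the four reaction energies; two reaction energies within 1.0 kcal/mol of each other are too close to call; otherwise the more negative one is named as the lower; the same structures, those optimised at B3LYP-D3(BJ)/def2-SVP, are used at both levels; one definition serves both members: right-hand side less left-hand side, taken between the separate, relaxed molecules of the two sides.

At B3LYP-D3(BJ)/def2-SVP the reaction energy of the (methoxycarbonyl)methyl member is -47.7 kcal/mol and that of the propyl member -42.4 kcal/mol; the two differ by 5.3 kcal/mol, with the (methoxycarbonyl)methyl member the lower.

For the reaction energy at B3LYP-D3(BJ)/def2-TZVP the calculation returns -43.8 kcal/mol for the (methoxycarbonyl)methyl member and -38.8 kcal/mol for the propyl member; the (methoxycarbonyl)methyl member's reaction energy is the lower of the two, by 5.0 kcal/mol.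

Subtracting the (methoxycarbonyl)methyl member's reaction energy from the propyl member's gives the energy of a formal exchange: the propyl member's reaction forwards, the (methoxycarbonyl)methyl member's backwards.

The shifts from B3LYP-D3(BJ)/def2-SVP to B3LYP-D3(BJ)/def2-TZVP are +3.9 kcal/mol (the (methoxycarbonyl)methyl member) and +3.6 kcal/mol (the propyl member); that takes the difference from +5.3 kcal/mol to +5.0 kcal/mol: a change of 0.3 kcal/mol.

For this class the count runs over 1,131 pairs, which draw on 621 reactions: one reaction energy shifts by 3.6 kcal/mol and a pair's difference by 0.5 kcal/mol (median sizes); in eight pairs out of ten the difference changes by 1.1 kcal/mol at most; 879 pairs can be ranked at B3LYP-D3(BJ)/def2-SVP, and at B3LYP-D3(BJ)/def2-TZVP the ranking is unchanged in 820, reversed in none and lost, as too close, in 59; this pair was itself counted.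

On a further pair from this class, the difference at B3LYP-D3(BJ)/def2-SVP is kept as the estimate at B3LYP-D3(BJ)/def2-TZVP, with 1.1 kcal/mol either way covering eight cases out of ten; the lower member stays the lower in 820 of 879 pairs that can be ranked; single reaction energies are shifted at least twice as much, 3.6 kcal/mol against 0.5 kcal/mol in the median; agreement between the two settings is counted; the accuracy of either level is a separate matter.

In this pair the difference changes by 0.3 kcal/mol, within the rule's 1.1 kcal/mol; and the (methoxycarbonyl)methyl member keeps the lower reaction energy from B3LYP-D3(BJ)/def2-SVP to B3LYP-D3(BJ)/def2-TZVP.

How often such an estimate holds was counted on some computed cases of the class; for further cases it may hold less often.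

The reaction energies are better taken from ωB97M-V/def2-TZVP, which on the same geometries gives -54.8 kcal/mol for the (methoxycarbonyl)methyl member and -49.6 kcal/mol for the propyl member.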